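The bonds to be made and broken can be read from the labelled reaction `Br[C:5](/[CH:6]=[CH:3]\[CH:7]=[CH:4]/[CH:9]=[CH2:8])=[CH2:11]>>Br/[C:5]1=[CH:6]/[CH:3]=[CH:7]\[CH:4]=[CH:9]/[CH2:8][CH2:11]1`. One new bond is drawn, C8-C11, which joins the two ends of the carbon chain, and no bond breaks outright. The rest of the change is a relocation of the double bonds along the chain. C5-C11, C3-C6, C4-C7 and C8-C9 each drop to a single bond, while C6-C5, C7-C3 and C9-C4 each rise to a double bond. The bromine stays on C5, and the product is a ring of eight carbon atoms. As drawn, from left to right, this step is an 8 pi electrocyclic ring closure of an octatetraene. The barrier is counted from the lowest conformer of the tetraene; the reactant end of the computed path is a coiled form of the chain that lies above that conformer, so a height counted from that end is smaller and is not the barrier of the reaction.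

The structures leave three questions open. How high is the barrier? How much energy separates the open chain from the ring? By how much do these two numbers differ from one level of theory to the next? The saddle point and the minima on both sides were optimised at B3LYP-D3(BJ)/def2-SVP, and each further level is a single point on those geometries. What follows is electronic energy at B3LYP-D3(BJ)/def2-SVP in the gas phase, with each barrier counted from the reactant at its lowest located minimum, wherever nothing else is named. On its way to the ring, the chain has to pass an 8.8 kcal/mol barrier at B3LYP-D3(BJ)/def2-SVP in the gas phase, in electronic energy, above the reactant at its lowest located minimum. For the whole step, the calculation gives a -16.6 kcal/mol reaction energy at B3LYP-D3(BJ)/def2-SVP in the gas phase, in electronic energy, between the reactant and the product, each at its lowest located minimum.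

The survey of the other levels begins with B3LYP/def2-SVP. Here the closure has a 12.6 kcal/mol barrier at B3LYP/def2-SVP//B3LYP-D3(BJ)/def2-SVP in the gas phase, in electronic energy, above the reactant at its lowest located minimum. The whole step comes with a -13.4 kcal/mol reaction energy at B3LYP/def2-SVP//B3LYP-D3(BJ)/def2-SVP in the gas phase, in electronic energy, between the reactant and the product, each at its lowest located minimum. In electronic energy in the gas phase, the change from B3LYP-D3(BJ)/def2-SVP to B3LYP/def2-SVP//B3LYP-D3(BJ)/def2-SVP raises the barrier, counted from the reactant at its lowest located minimum, by 3.8 kcal/mol.

The next two levels are M06-2X/6-31G(d) and M06-2X/def2-TZVP, taken one basis set after the other. The former assigns the closure an 11.5 kcal/mol barrier at M06-2X/6-31G(d)//B3LYP-D3(BJ)/def2-SVP in the gas phase, in electronic energy, above the reactant at its lowest located minimum. Its value for the whole step is a -19.8 kcal/mol reaction energy at M06-2X/6-31G(d)//B3LYP-D3(BJ)/def2-SVP in the gas phase, in electronic energy, between the reactant and the product, each at its lowest located minimum. In electronic energy in the gas phase, the change from B3LYP-D3(BJ)/def2-SVP to M06-2X/6-31G(d)//B3LYP-D3(BJ)/def2-SVP raises the barrier, counted from the reactant at its lowest located minimum, by 2.7 kcal/mol. The latter assigns the closure a 12.9 kcal/mol barrier at M06-2X/def2-TZVP//B3LYP-D3(BJ)/def2-SVP in the gas phase, in electronic energy, above the reactant at its lowest located minimum. Its value for the whole step is a -16.9 kcal/mol reaction energy at M06-2X/def2-TZVP//B3LYP-D3(BJ)/def2-SVP in the gas phase, in electronic energy, between the reactant and the product, each at its lowest located minimum. In electronic energy in the gas phase, the change from B3LYP-D3(BJ)/def2-SVP to M06-2X/def2-TZVP//B3LYP-D3(BJ)/def2-SVP raises the barrier, counted from the reactant at its lowest located minimum, by 4.1 kcal/mol.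

The survey ends with ωB97M-V/def2-TZVP. The closure there has a 13.5 kcal/mol barrier at ωB97M-V/def2-TZVP//B3LYP-D3(BJ)/def2-SVP in the gas phase, in electronic energy, above the reactant at its lowest located minimum. The whole step carries a -18.1 kcal/mol reaction energy at ωB97M-V/def2-TZVP//B3LYP-D3(BJ)/def2-SVP in the gas phase, in electronic energy, between the reactant and the product, each at its lowest located minimum. In electronic energy in the gas phase, the change from B3LYP-D3(BJ)/def2-SVP to ωB97M-V/def2-TZVP//B3LYP-D3(BJ)/def2-SVP raises the barrier, counted from the reactant at its lowest located minimum, by 4.7 kcal/mol.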